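How high is the barrier when this iridium complex reduces a polycyclic ketone held against it? The answer starts from the drawing of the step: `CC1(C)[C@H]2[C@H]3[C@@H]1OC(=O)[C@]31CC[C@@H]3O[C@]3(C)[C:1](=[O:4])[C@H]21.[IrH+:5]<-1<-2<-3<-4<-5([O:7]CC[NH:3]5C)<-[c]5([c-]4(C)[c]3([c]2([c]15C)C)C)C>>CC1(C)[C@H]2[C@H]3[C@@H]1OC(=O)[C@]31CC[C@@H]3O[C@]3(C)[C@@H:1]([OH:4])[C@H]21.[Ir+:5]<-1<-2<-3<-45(<-[c]6([c]1(C)[c]4(C)[c]3([c-]62C)C)C)[O:7]CC[N:3]5C`

In kind, the step is a transfer of two hydrogens, one from iridium and one from nitrogen, to a carbonyl group. As drawn, C1-H5 and O4-H3 form, and Ir5-H5 and N3-H3 break. The origin of geometries and energies is OrbMol v2, which is a neural network potential. An arrow shows a ligand atom that lends electrons to the metal, and arrows from neighbouring carbons stand together for one side-on hold. The ligands of Ir5 at the start include pentamethylcyclopentadienyl and an amino alkoxide. Alongside these ligands Ir5 holds H5, and N3 of the arm carries H3 and a methyl group, while C1 of the ketone lies between an epoxide carbon and a ring-fusion carbon. The whole is neutral, as the charges drawn on the metal and on its ring cancel. The two molecules lie together as one complex at the start and at the end.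

The forecaster was given the structures, the type of step, the method and a remark on the start, and no number. The forecaster judged that the electron-rich methylated ring and the anionic alkoxide arm made the complex a strong hydride donor, with H5 ready to leave for the electrophilic C1. It took the acidic H3 on N3 to hydrogen-bond to O4, holding the ketone in an outer-sphere arrangement with no need for it to attach to the metal. It pictured a concerted but asynchronous passage, in which the hydride led and H3 followed late, as O4 gained negative charge and C1 pyramidalised. It credited the epoxide oxygen on the neighbouring carbon with making C1 somewhat more electrophilic, and set against this the rigid frame, which crowded the approach of the methylated ring and cost strain as C1 pyramidalised. It also noted that the hydrogen-bonded start had to be climbed out of, with no entropy term to count. Balancing the strong donor against the hindered ketone, and taking the step as level to mildly downhill, it placed the saddle point early to central, with the bond from metal to hydride only modestly stretched and the new bond to carbon still long.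

The calculation follows. OrbMol v2 approximates ωB97M-V/def2-TZVPD; a small network taught at that level on similar steps corrected the electronic energies. Zero-point energy is left out of the electronic energies, and a hydrogen moves in this step. The scale is gas-phase electronic energy, from the starting form. The path from start to end crosses a 17.4 kcal/mol barrier. Just one starting conformer and arrangement of the partners was followed. The guess for the barrier, 11.0 kcal/mol, was 6.4 kcal/mol too low. The end lies at 0.8 kcal/mol against the start, which counts as level.

The hydrogen on the metal comes first in this account. Ir5-H5 runs from 1.60 Å in the starting form to 1.98 Å at the top of the barrier. The forecast of 1.75 Å for Ir5-H5 at the transition state ended up 0.23 Å too short. At the top of the barrier C1-H5 is 1.22 Å, in the final form 1.10 Å. On C1-H5 at the saddle the forecaster offered 1.58 Å, which is 0.36 Å too long. The hydride still bridges metal and carbon at the transition state, nearer to carbon, while the proton is on the move.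

The nitrogen end of the transfer comes next. N3-H3 runs from 1.02 Å in the starting form to 1.13 Å at the top of the barrier. At the top of the barrier the angle N3-H3-O4 comes to 170°. O4-H3 is 0.98 Å in the final form. The saddle-point length of O4-H3 is left out, as the method fixes it less well.

The atoms around the moving hydrogens complete the picture. In the starting form O4-C1 is 1.22 Å, at the top of the barrier 1.33 Å, in the final form 1.42 Å. At the top of the barrier Ir5-N3 stands at 2.10 Å; it is 2.16 Å in the starting form and 1.96 Å in the final form. Ir5-O7 moves from 2.07 Å through 2.00 Å at the top of the barrier to 1.96 Å. The earlier and later steps of the cycle were left out.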